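I start with the ring of atoms in which the bonds change, and I read it off the drawn reaction: `CC(=O)/[CH:6]=[N+:7](/C)[O-:8].C=CC[CH:3]=[CH2:9]>>C=CC[C@@H:3]1[O:8][N:7](C)[C@@H:6](C(C)=O)[CH2:9]1`. At the saddle point the reacting atoms form a ring of five atoms: C6, N7, O8, C3 and C9.

I go through the left side. C6 is double-bonded to N7 and bears a carbonyl group. N7 carries a methyl group and the positive charge. O8 carries the negative charge. In the other molecule, C3 is double-bonded to the terminal carbon C9, and C3 bears the allyl group. The allyl group keeps its own double bond.

Now the right side. C6 is joined to C9, and O8 is joined to C3. So two bonds form: C6-C9 and O8-C3. C6-N7 drops to a single bond. C9-C3 drops to a single bond. The step drawn here, read from left to right, is a 1,3-dipolar cycloaddition of a nitrone to an alkene. I note the shape of the saddle point: endo, with the carbonyl group on C6 s-trans to the C6-N7 double bond.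

The saddle point and the minima on both sides were optimised at B3LYP-D3(BJ)/def2-SVP. Every other level here is a single point on those geometries. What does each other level do to the barrier of this one saddle point? How high does that barrier stand at each level? I fix my convention now: energies are given in electronic energy at B3LYP-D3(BJ)/def2-SVP in the gas phase and a barrier is counted from the separated molecules, unless something else is named.

Which level do I take first? I take the one that shares its basis set with the geometry's own level. In electronic energy in the gas phase, the change from B3LYP-D3(BJ)/def2-SVP to B3LYP/def2-SVP//B3LYP-D3(BJ)/def2-SVP raises the barrier, counted from the separated molecules, by 8.9 kcal/mol. Now I change the method's name and keep it for two basis sets. In electronic energy in the gas phase, the change from B3LYP-D3(BJ)/def2-SVP to M06-2X/6-311+G(d,p)//B3LYP-D3(BJ)/def2-SVP raises the barrier, counted from the separated molecules, by 3.3 kcal/mol. I move on to the second basis set. In electronic energy in the gas phase, the change from B3LYP-D3(BJ)/def2-SVP to M06-2X/def2-TZVP//B3LYP-D3(BJ)/def2-SVP raises the barrier, counted from the separated molecules, by 5.4 kcal/mol. One more name remains. In electronic energy in the gas phase, the change from B3LYP-D3(BJ)/def2-SVP to PBE0-D3(BJ)/def2-TZVP//B3LYP-D3(BJ)/def2-SVP raises the barrier, counted from the separated molecules, by 2.9 kcal/mol.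

Now the barriers themselves, in the same order. The saddle point carries a 9.2 kcal/mol barrier in electronic energy above the separated molecules at B3LYP-D3(BJ)/def2-SVP in the gas phase. Then comes an 18.1 kcal/mol barrier in electronic energy above the separated molecules at B3LYP/def2-SVP//B3LYP-D3(BJ)/def2-SVP in the gas phase. Next stands a 12.5 kcal/mol barrier in electronic energy above the separated molecules at M06-2X/6-311+G(d,p)//B3LYP-D3(BJ)/def2-SVP in the gas phase. Beside it I put a 10.3 kcal/mol barrier in electronic energy above the separated molecules at M06-2X/6-31G(d)//B3LYP-D3(BJ)/def2-SVP in the gas phase. The calculation also has a 14.6 kcal/mol barrier in electronic energy above the separated molecules at M06-2X/def2-TZVP//B3LYP-D3(BJ)/def2-SVP in the gas phase. The remaining barrier is a 12.1 kcal/mol barrier in electronic energy above the separated molecules at PBE0-D3(BJ)/def2-TZVP//B3LYP-D3(BJ)/def2-SVP in the gas phase.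

I turn to the product. The drawn product holds a five-membered ring of C3, O8, N7, C6 and C9. The allyl group stays on C3, and the carbonyl group stays on C6. How much energy lies between the two sides of the drawing? The step has a reaction energy that comes to -29.8 kcal/mol in electronic energy between the separate, relaxed molecules of the two sides at B3LYP-D3(BJ)/def2-SVP in the gas phase. Then comes a reaction energy that comes to -22.1 kcal/mol in electronic energy between the separate, relaxed molecules of the two sides at B3LYP/def2-SVP//B3LYP-D3(BJ)/def2-SVP in the gas phase. Next stands a reaction energy that comes to -35.9 kcal/mol in electronic energy between the separate, relaxed molecules of the two sides at M06-2X/6-311+G(d,p)//B3LYP-D3(BJ)/def2-SVP in the gas phase. Beside it I put a reaction energy that comes to -41.0 kcal/mol in electronic energy between the separate, relaxed molecules of the two sides at M06-2X/6-31G(d)//B3LYP-D3(BJ)/def2-SVP in the gas phase. The calculation also has a reaction energy that comes to -33.8 kcal/mol in electronic energy between the separate, relaxed molecules of the two sides at M06-2X/def2-TZVP//B3LYP-D3(BJ)/def2-SVP in the gas phase. The remaining entry is a reaction energy that comes to -32.2 kcal/mol in electronic energy between the separate, relaxed molecules of the two sides at PBE0-D3(BJ)/def2-TZVP//B3LYP-D3(BJ)/def2-SVP in the gas phase.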